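The bonds to be made in `CC(C)C[c:8]1[n:10][n:4][cH:5][n:7][n:3]1.C[C:11]#[CH:6]>>CC(C)C[C@@:8]12[N:10]=[N:4][C@@H:5]([N:7]=[N:3]1)[C:11](C)=[CH:6]2` are C8-C6 and C5-C11. The step drawn here, read from left to right, is a Diels-Alder reaction of an azine with an alkyne. The left side holds two molecules. The azine is a six-membered ring of two carbons and four nitrogens, with C8 and C5 kept apart by the nitrogen pair N10-N4 on one side and the nitrogen pair N3-N7 on the other. C8 carries an isobutyl group and C5 carries a hydrogen. The alkyne is propyne, with its triple bond between C6 and C11; C11 carries a methyl group and C6 carries a hydrogen. The right side holds one molecule, a bicyclic cage with C8 and C5 as bridgeheads, joined by three two-atom bridges: N10-N4, N3-N7 and C6-C11. The new bond C8-C6 joins the ring carbon with the isobutyl group to the alkyne carbon with the hydrogen. The new bond C5-C11 joins the ring carbon with the hydrogen to the alkyne carbon with the methyl group. No bond is broken outright. C6-C11 drops to a double bond. N10-N4 and N3-N7 each rise to a double bond. C8-N3, C8-N10, N7-C5 and N4-C5 each drop to a single bond. All energies are electronic energies in the gas phase; each reaction energy is taken between the separate, relaxed molecules of the two sides; the geometries come from B3LYP-D3(BJ)/def2-SVP and stay the same at both levels. This step's reaction energy is -29.9 kcal/mol at B3LYP/def2-SVP and -38.2 kcal/mol at B3LYP-D3(BJ)/def2-SVP, a shift of -8.3 kcal/mol. For this class (182 counted steps), the shift has its median at -8.8 kcal/mol; -11.0 kcal/mol to -6.9 kcal/mol holds eight of ten; this step is among those counted and lies inside that span. For a further step in this class, its reaction energy at B3LYP/def2-SVP less 8.8 kcal/mol stands for the one at B3LYP-D3(BJ)/def2-SVP, with a margin of 2.2 kcal/mol, that span's farthest reach from its median; that margin is on the change of level alone. Applied to this step, the rule turns -29.9 kcal/mol into -38.7 kcal/mol (less 8.8 kcal/mol), where B3LYP-D3(BJ)/def2-SVP gives -38.2 kcal/mol, a gap of 0.5 kcal/mol, inside the margin; taken over unchanged, the value at B3LYP/def2-SVP would lie 8.3 kcal/mol from the one at B3LYP-D3(BJ)/def2-SVP.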